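`C/[N:4]=[C:6](\c1ccc(C#N)cc1)[O:8][C:3](C)=O`

N4-C3 and O8-C3 are the two bonds to settle in `C/[N:4]=[C:6](\c1ccc(C#N)cc1)[O:8][C:3](C)=O>>C[N:4]([C:6](c1ccc(C#N)cc1)=[O:8])[C:3](C)=O`. As drawn, from left to right, this step is a Mumm rearrangement.

What is the molecule on the left? It is an open chain hung on one benzene ring, with a double bond between N4 and C6. N4 bears a methyl group as its second neighbour. C6 bears O8 and the benzene ring, and that ring carries a cyano group para to C6. O8 has two neighbours, C6 and C3. C3 is the carbon of an acetyl group, bonded to a methyl group, to a doubly bonded oxygen atom and to O8.

What is the molecule on the right? It is an imide, an isomer of the molecule on the left. N4 now has three carbon neighbours, namely its methyl group, C3 and C6, and it carries no hydrogen. C3 and C6 are both carbonyl carbons attached to N4, and O8 is the terminal oxygen atom on C6.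

Which bonds are new and which are gone? N4-C3 forms, between the nitrogen atom and the acetyl carbon. O8-C3 breaks, and C3 passes from O8 to N4. One bond forms and one breaks.

What happens between the two atoms that keep their link to C6? C6-N4 drops to a single bond. C6-O8 rises to a double bond. Neither side bears a formal charge.

One set of geometries, optimised at B3LYP-D3(BJ)/def2-SVP, serves both levels; by reaction energy is meant the difference between the reactant and the product, each at its lowest located minimum; electronic energies in the gas phase are used throughout. For this step the calculation gives a reaction energy of -18.3 kcal/mol at B3LYP-D3(BJ)/def2-SVP and of -15.4 kcal/mol at ωB97M-V/def2-TZVP: a shift of +2.9 kcal/mol. Over 155 counted steps of this class, the shift has a median of +2.3 kcal/mol, eight of ten from +1.5 kcal/mol to +3.1 kcal/mol; this step is among those counted and lies inside that span. On a further step of the class, the estimate of the reaction energy at ωB97M-V/def2-TZVP is the value at B3LYP-D3(BJ)/def2-SVP plus 2.3 kcal/mol, usually to within 0.8 kcal/mol, as far as that span reaches from the median; the margin is on the shift between the two levels alone, not on how accurate either level is. Applied to this step, the rule turns -18.3 kcal/mol into -16.0 kcal/mol (plus 2.3 kcal/mol), against -15.4 kcal/mol at ωB97M-V/def2-TZVP, 0.6 kcal/mol away, inside the margin; taken over unchanged, the value at B3LYP-D3(BJ)/def2-SVP would lie 2.9 kcal/mol from the one at ωB97M-V/def2-TZVP.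

How often such an estimate holds was counted on some computed cases of the class; for further cases it may hold less often.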